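Which groups sit on the reacting atoms? The dipole is `[CH2:2]=[N+:1]=[N-:9]` and the alkene is `C1C[CH:3]=[C:4](C2OCCO2)C1`. In the dipole, C2 is a methylene end, N1 is the central nitrogen and N9 is the terminal nitrogen, which bears no substituent. In the alkene, C3 and C4 are the two doubly bonded carbons of a five-membered ring. C3 carries one hydrogen and a ring carbon. C4 bears no hydrogen: it carries a ring carbon and a cyclic acetal group, whose own five-membered ring holds two oxygens.

Which bonds can the two ends of the dipole make? Two orientations are open, and each closes a new ring. Path 1 is `[CH2:2]=[N+:1]=[N-:9].C1C[CH:3]=[C:4](C2OCCO2)C1>>C1C[C@@H:3]2[CH2:2][N:1]=[N:9][C@:4]2(C2OCCO2)C1`: C2-C3 and N9-C4 form. Path 2 is `[CH2:2]=[N+:1]=[N-:9].C1C[CH:3]=[C:4](C2OCCO2)C1>>C1C[C@@H:3]2[N:9]=[N:1][CH2:2][C@:4]2(C2OCCO2)C1`: C2-C4 and N9-C3 form. On either path C2-N1 drops to a single bond and C3-C4 drops to a single bond. At each transition state the reacting atoms form a ring of five atoms. The fork lies in which end of the dipole meets which alkene carbon.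

Which orientation would one pick from the structures alone? The forecaster reasoned that a bond from C2 to the fully substituted C4 would cost more than the slender N9 placed there. It reasoned that C2 would be the nucleophilic end because the filled orbital of the dipole would be concentrated there. The forecaster judged that the acetal group would withdraw weakly through the sigma framework and would leave C3 the more electrophilic carbon. The forecaster expected that C2 would go to C3 with N9 on C4, and that path 1 would have the lower barrier.

Unless the sentence names something else, read every energy as electronic energy at ωB97M-V/def2-TZVP on geometries from B3LYP-D3(BJ)/def2-SVP in the gas phase and every barrier as measured from the separated molecules. On the two barriers: the blind forecast that path 1 would have the lower barrier does not hold: the barrier in electronic energy above the separated molecules at ωB97M-V/def2-TZVP//B3LYP-D3(BJ)/def2-SVP in the gas phase on path 1, 14.7 kcal/mol, and that on path 2, 15.4 kcal/mol, are about the same.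

How far apart do these two barriers lie? As computed, the barrier in electronic energy above the separated molecules at ωB97M-V/def2-TZVP//B3LYP-D3(BJ)/def2-SVP in the gas phase of path 2 and that of path 1 lie 0.7 kcal/mol apart, which counts as about the same. On this comparison, path 1 and path 2 lie too close to name a winner.

What do the two transition states look like? For this question, bond orders are Wiberg bond orders in the IAO basis and charges are IAO charges, at B3LYP-D3(BJ)/def2-SVP. As for position on the path, the transition state is early in both paths. Set side by side, the two paths are about the same in the mean share of their change in bond order that the two forming bonds have made, the charge on C2 and the charge on N9, all at the transition state.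

How evenly do the two new bonds share the work on each path? The synchronicity at the transition state of path 1, 0.85, is smaller than that at the transition state of path 2, 0.94. C2-C4 and N9-C3 are about equally far along at the transition state of path 2.

Which charges do the two alkene carbons carry at the saddle points? Path 1 has -0.13 e on C3 at the transition state of path 1 and -0.04 e on C4. Path 2 has -0.16 e on C3 at the transition state of path 2 and -0.03 e on C4.

What do the two products come to? Path 1 ends in `C1C[C@@H:3]2[CH2:2][N:1]=[N:9][C@:4]2(C2OCCO2)C1`, with N9 on the carbon that bears the acetal group. Path 2 ends in `C1C[C@@H:3]2[N:9]=[N:1][CH2:2][C@:4]2(C2OCCO2)C1`, with C2 on that carbon. In the calculation, the reaction energy in electronic energy between the separate, relaxed molecules of the two sides at ωB97M-V/def2-TZVP//B3LYP-D3(BJ)/def2-SVP in the gas phase on path 1, -43.6 kcal/mol, and that on path 2, -43.3 kcal/mol, are about the same.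

One question remains: what do the two barriers come to at the level of the geometries? The calculation finds that the barrier in electronic energy above the separated molecules at B3LYP-D3(BJ)/def2-SVP in the gas phase on path 1, 10.8 kcal/mol, and that on path 2, 11.1 kcal/mol, are about the same.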